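How do I read this step, `C=[N:5][C:3](=C)C.C/[N:8]=[CH:6]/N>>C=[N:5][C@@H:6](N)[N:8](C)[C:3](=C)C`, from its structures, and how far does its barrier depend on the kind of calculation?

The bonds to be made in this step are C6-N5 and N8-C3, and the bond to be broken is C3-N5; C6-N8 drops to a single bond. The steps of its class are taken from two public data sets and computed anew: those in which the same pattern of bonds between the same elements forms, breaks and changes in order.

Take the two molecules in turn. One of them, `C=[N:5][C:3](=C)C`, has N5 joined by a double bond to a methylene carbon and by a single bond to C3. C3 bears a methylene end through a double bond and a methyl group, so N5 carries an isopropenyl group. The other molecule, `C/[N:8]=[CH:6]/N`, is a formamidine. Its C6 bears a hydrogen and an amino group and is joined by a double bond to N8, and N8 bears a methyl group.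

Now follow the atoms. C3-N5 is lost, so the isopropenyl group leaves N5, and N8 takes it up through the new bond N8-C3. N5 finds its new partner in C6 through the new bond C6-N5. At the saddle point the reacting atoms C3, N5, C6 and N8 form a ring of four atoms. The two methylene ends stay double-bonded on both sides of the drawn reaction, and the amino group and both methyl groups stay where they are.

In the product, `C=[N:5][C@@H:6](N)[N:8](C)[C:3](=C)C`, C6 is a saturated carbon, drawn as a stereocentre, bearing hydrogen, the amino group, N5 and N8. N8 now bears C6, its methyl group and the isopropenyl group.

Both barriers are electronic energies in the gas phase, counted from the separated molecules, on geometries from B3LYP-D3(BJ)/def2-SVP. From M06-2X/def2-TZVP to ωB97M-V/def2-TZVP this step's barrier goes from 58.4 kcal/mol to 57.8 kcal/mol: by -0.6 kcal/mol. Of its class 106 steps are computed alike: for them that move has a median of -0.8 kcal/mol, and eight of ten lie between -1.7 kcal/mol and 0.0 kcal/mol: this step lies inside that span. A next step of this class computed alike: its barrier at M06-2X/def2-TZVP plus the class's median, give or take 0.9 kcal/mol, is what to expect at ωB97M-V/def2-TZVP: it held in eight of ten or more of these steps. For this step the sum is 57.6 kcal/mol and the barrier at ωB97M-V/def2-TZVP 57.8 kcal/mol: 0.2 kcal/mol apart, within the allowance; taken as it is, the barrier at M06-2X/def2-TZVP misses that at ωB97M-V/def2-TZVP by 0.6 kcal/mol; this step is one of the 106 steps counted.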